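Start with the step as drawn, `COC(=O)[c:5]1c(=O)o[cH:8][cH:1][cH:7]1.N#CC[CH:2]=[CH2:3]>>COC(=O)[C@:5]12C(=O)O[C@H:8]([CH:1]=[CH:7]1)[C@@H:2](CC#N)[CH2:3]2`, and ask which groups sit on the reacting atoms. In the ring, C5 carries the ester group and stands next to the ring carbonyl carbon. C8 carries one hydrogen and is bonded to the ring oxygen. In the alkene, C3 is a methylene end, and C2 carries a methylene group that bears the cyano group. Which bonds must change? C5-C3 forms and C8-C2 forms. C3-C2 drops to a single bond, and so do C5-C7 and C1-C8, while C7-C1 rises to a double bond. The step drawn here, read from left to right, is a Diels-Alder reaction of a 2-pyrone with an alkene.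

How high should the barrier be? The forecaster reasoned that bending the ring out of its plane would be costly. It argued that an alkene with no conjugating group would be poorly matched to that ring. Against that, the forecaster thought that the ester group on C5 would lower the frontier orbital of the ring. It thought that the cyano group would gently lower that of the alkene. The forecaster concluded that the barrier would stand somewhat above that of a simple activated alkene. And the energy of the whole step? The forecaster reasoned that trading two pi bonds for two sigma bonds should release energy. The forecaster thought that part of that gain would be spent on the cyclic delocalization of the ring and on building the bicyclic lactone bridge. It concluded that the step should run clearly downhill.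

Now you need a convention: energies are given in electronic energy at ωB97M-V/def2-TZVP//B3LYP-D3(BJ)/def2-SVP in the gas phase, unless something else is named, and a barrier is counted from the separated molecules. What does the saddle point cost you? The calculation arrives at a barrier in electronic energy above the separated molecules at ωB97M-V/def2-TZVP//B3LYP-D3(BJ)/def2-SVP in the gas phase that comes to 19.5 kcal/mol. The blind forecast of 23.0 kcal/mol for the barrier in electronic energy above the separated molecules at ωB97M-V/def2-TZVP//B3LYP-D3(BJ)/def2-SVP in the gas phase was 3.5 kcal/mol too high.

From where did we count? Your other possible zero is the complex that the two partners form at the reactant end of the path. Count from that complex and you get a barrier in electronic energy above the complex of the two partners at ωB97M-V/def2-TZVP//B3LYP-D3(BJ)/def2-SVP in the gas phase that comes to 27.5 kcal/mol. How far apart do the two zeros lie? Counted from the complex of the two partners the barrier in electronic energy at B3LYP-D3(BJ)/def2-SVP in the gas phase is 10.3 kcal/mol higher than counted from the separated molecules. Keep basis-set superposition in mind: with a double-zeta basis, partners that sit close use each other's basis functions, so the complex and the saddle point both come out a few kcal/mol too low relative to the separated molecules.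

Now keep the structures as they are and change only the method. The barrier in electronic energy above the separated molecules in the gas phase, always with the saddle point and the minima on both sides as optimised at B3LYP-D3(BJ)/def2-SVP, comes to 15.1 kcal/mol at B3LYP-D3(BJ)/def2-SVP, 14.8 kcal/mol at B3LYP-D3(BJ)/6-31G(d), 15.8 kcal/mol at PBE0-D3(BJ)/def2-TZVP, 18.1 kcal/mol at ωB97X-D/def2-SVP and 19.5 kcal/mol at ωB97M-V/def2-TZVP. What does each switch do? Set against B3LYP-D3(BJ)/def2-SVP, B3LYP-D3(BJ)/6-31G(d)//B3LYP-D3(BJ)/def2-SVP moves the barrier, counted from the separated molecules, by 0.3 kcal/mol, which counts as about the same, both in electronic energy in the gas phase. In the second switch, set against B3LYP-D3(BJ)/def2-SVP, PBE0-D3(BJ)/def2-TZVP//B3LYP-D3(BJ)/def2-SVP moves the barrier, counted from the separated molecules, by 0.7 kcal/mol, which counts as about the same, both in electronic energy in the gas phase. In the third, set against B3LYP-D3(BJ)/def2-SVP, ωB97X-D/def2-SVP//B3LYP-D3(BJ)/def2-SVP raises the barrier, counted from the separated molecules, by 3.0 kcal/mol, both in electronic energy in the gas phase.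

Where does the step lead? The path has a reaction energy in electronic energy between the minima at the two ends of the path at ωB97M-V/def2-TZVP//B3LYP-D3(BJ)/def2-SVP in the gas phase that comes to -24.5 kcal/mol. Its ends also show a reaction energy in electronic energy between the minima at the two ends of the path at B3LYP-D3(BJ)/def2-SVP in the gas phase that comes to -16.9 kcal/mol. The two sides have a reaction energy in electronic energy between the separate, relaxed molecules of the two sides at ωB97M-V/def2-TZVP//B3LYP-D3(BJ)/def2-SVP in the gas phase that comes to -32.5 kcal/mol. The blind forecast of -22.0 kcal/mol for the reaction energy in electronic energy between the separate, relaxed molecules of the two sides at ωB97M-V/def2-TZVP//B3LYP-D3(BJ)/def2-SVP in the gas phase was 10.5 kcal/mol too high.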